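The forecaster had the drawn structures and the bonds that change, and it had no number of the calculation. A drawing gives neither the barrier nor the lengths at the saddle point. Drawn with labels, the step is `C/[N+:8]([CH2-:1])=[CH:4]/c1ccccc1.Br[C:9]#[CH:3]>>C[N:8]1[CH2:1][C:9](Br)=[CH:3][C@@H:4]1c1ccccc1`.

As drawn, from left to right, this step is a 1,3-dipolar cycloaddition of an azomethine ylide to an alkyne.

Partner A is `[CH2-:1]/[N+:8](C)=[CH:4]\c1ccccc1`, which bears C1, C4 and N8, and partner B is `[CH:3]#[C:9]Br`, which bears C3 and C9. C1 is a methylene end with the formal negative charge. N8 carries the positive charge, the methyl group and the double bond to C4, and C4 bears the phenyl ring. C9 carries the bromine and C3 a hydrogen. Two bonds form, C4-C3 and C1-C9, and they close a ring of five atoms: N8, C1, C9, C3 and C4. The triple bond between C3 and C9 ends as a ring double bond, with the bromine still on C9, and the double bond between C4 and N8 drops to a single bond.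

What could be argued from the drawing alone? The forecaster reasoned that the bare methylene end at C1 would be the more nucleophilic terminus. It reasoned that the phenyl group on C4 would hold the charge of that end in conjugation. It expected the bromine to make C9 the more electrophilic carbon of the alkyne. The forecaster concluded that C1-C9 should be the shorter of the two new bonds at the transition state and that C4-C3 should stay the longer. The forecaster judged partner A a high-lying, reactive dipole and partner B an alkyne with a low-lying empty orbital. It inferred that the barrier above the complex should be modest. The forecaster argued that a reactive dipole and a strongly exothermic reaction should put the transition state early, with both new bonds still long.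

Is there one saddle point to speak of? The optimised structure has a single imaginary frequency of 290i cm-1, and the path has a single stage. Any energy needs its reference: unless something else is named, barriers are counted from the complex of the two partners and given in electronic energy, in the gas phase, at ωB97M-V/def2-TZVP//B3LYP-D3(BJ)/def2-SVP. The path as a whole carries a -88.0 kcal/mol reaction energy at ωB97M-V/def2-TZVP//B3LYP-D3(BJ)/def2-SVP in the gas phase, in electronic energy, between the minima at the two ends of the path. How high is the climb? The calculation gives a 5.1 kcal/mol barrier at ωB97M-V/def2-TZVP//B3LYP-D3(BJ)/def2-SVP in the gas phase, in electronic energy, above the complex of the two partners. The blind forecast of 12.0 kcal/mol for the barrier in electronic energy above the complex of the two partners at ωB97M-V/def2-TZVP//B3LYP-D3(BJ)/def2-SVP in the gas phase was 6.9 kcal/mol too high.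

Where do the new bonds stand at that saddle point? The optimised structure has C4-C3 measuring 2.63 Å at the transition state. The forecast of 2.50 Å for C4-C3 was 0.13 Å too short, which counts as a hit. The other new bond shows C1-C9 measuring 2.46 Å. The forecast of 2.15 Å for C1-C9 was 0.31 Å too short. For scale, the finished ring has C4-C3 measuring 1.52 Å at the product end of the path and C1-C9 measuring 1.50 Å.

What does reaching the saddle geometry cost each partner? The electronic distortion energy of partner B at B3LYP-D3(BJ)/def2-SVP in the gas phase, 6.9 kcal/mol, is larger than that of partner A, 4.0 kcal/mol. Against those costs stands an electronic interaction energy of -12.5 kcal/mol between the two distorted partners at the transition state at B3LYP-D3(BJ)/def2-SVP in the gas phase. Which pair of frontier orbitals lies closer in energy? The gap from the HOMO of partner B to the LUMO of partner A at B3LYP-D3(BJ)/def2-SVP, 6.4 eV, is larger than the gap from the HOMO of partner A to the LUMO of partner B at B3LYP-D3(BJ)/def2-SVP, 4.4 eV.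

Does charge pass between the partners? By bond order is meant the Wiberg bond order in the IAO basis, by charge the IAO charge, at B3LYP-D3(BJ)/def2-SVP. Partner A has given up 0.16 e of charge at the transition state, and partner B has taken up 0.16 e of charge at the transition state.

How far have the forming bonds come? The saddle point has C4-C3 with a bond order of 0.15 at the transition state and C1-C9 with a bond order of 0.20. On average the two forming bonds stand at 17% of their change in bond order. For the position of the saddle point on the path, the blind forecast that the transition state would be early holds: the saddle point is early.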